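Take the step as drawn: `O=[C:3]=[C:4](F)F.COC(=O)[C:8]#[C:7]C>>COC(=O)[C:8]1=[C:7](C)[C:3](=O)[C:4]1(F)F`. C3 is the central carbon of the ketene and carries the oxygen, and its neighbour C4 carries the two fluorines. On the alkyne, C8 carries the ester group and C7 carries the methyl group. Two new bonds are drawn, C4-C8 and C3-C7. C4-C3 drops to a single bond, and C7-C8, a triple bond on the left, stands as a double bond on the right. The ring of the product has four carbons, and each substituent stays on the carbon that carried it. The step drawn here, read from left to right, is a [2+2] cycloaddition of a ketene with an alkyne to a cyclobutenone.

The drawing leaves three things open. How high is the barrier to this ring? What energy separates the two sides? And how far does each answer depend on the level that carries it? The saddle point and the minima on both sides were optimised at B3LYP-D3(BJ)/def2-SVP in gas phase, and the other two levels named below are single points on those geometries. Unless the sentence names something else, read every energy as electronic energy at B3LYP-D3(BJ)/def2-SVP in the gas phase and every barrier as measured from the separated molecules.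

Start with the geometry's own level. The step has a barrier of 4.4 kcal/mol at B3LYP-D3(BJ)/def2-SVP in the gas phase, in electronic energy, above the separated molecules. For the two sides, the calculation assigns it a -75.0 kcal/mol reaction energy at B3LYP-D3(BJ)/def2-SVP in the gas phase, in electronic energy, between the separate, relaxed molecules of the two sides.

What part does the dispersion term play in that barrier? At B3LYP-D3(BJ)/def2-SVP, in electronic energy, the D3(BJ) dispersion term lowers the barrier, counted from the separated molecules, by 5.8 kcal/mol. Next comes the level with the same basis set and that term left out. There the step has a barrier of 10.2 kcal/mol at B3LYP/def2-SVP//B3LYP-D3(BJ)/def2-SVP in the gas phase, in electronic energy, above the separated molecules. The two sides now stand at a -69.6 kcal/mol reaction energy at B3LYP/def2-SVP//B3LYP-D3(BJ)/def2-SVP in the gas phase, in electronic energy, between the separate, relaxed molecules of the two sides.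

And what happens when the basis set changes and the dispersion term stays? In electronic energy in the gas phase, the change from B3LYP-D3(BJ)/def2-SVP to B3LYP-D3(BJ)/def2-TZVP//B3LYP-D3(BJ)/def2-SVP raises the barrier, counted from the separated molecules, by 2.2 kcal/mol. That gives the step a barrier of 6.6 kcal/mol at B3LYP-D3(BJ)/def2-TZVP//B3LYP-D3(BJ)/def2-SVP in the gas phase, in electronic energy, above the separated molecules. For the two sides, the last level named assigns a -68.9 kcal/mol reaction energy at B3LYP-D3(BJ)/def2-TZVP//B3LYP-D3(BJ)/def2-SVP in the gas phase, in electronic energy, between the separate, relaxed molecules of the two sides.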